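Let us take this pair together. Start with the drawing: `C[c:7]1[cH:3][cH:6]c(=O)o[cH:4]1.FC(F)(F)[C:8]#[CH:5]>>C[C:7]1=[CH:3][C@@H:6]2C(=O)O[C@H:4]1[CH:5]=[C:8]2C(F)(F)F`. What sits around the reacting atoms of `C[c:7]1[cH:3][cH:6]c(=O)o[cH:4]1`? C4 is bonded to the ring oxygen, C6 is bonded to the carbonyl carbon, and the methyl group sits on C7. On the alkyne, C5 carries hydrogen and C8 carries the trifluoromethyl group. C6-C8 forms and C4-C5 forms. Now make the one change: put the 4-nitrophenyl group in place of the trifluoromethyl group, and you have `O=[N+]([O-])c1ccc([C:8]#[CH:5])cc1`. Where does the change sit? Right on C8, an atom that gains a bond.

What would you expect from these structures alone? The forecaster reasoned that negative charge would build up on C8 as the new bonds begin. The forecaster argued that the 4-nitrophenyl group could spread that charge over its ring and nitro oxygens, while the three fluorines could only pull by induction. The forecaster expected the 4-nitrophenyl alkyne to have the lower barrier, and it guessed a definite gap between the two.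

Here is the convention for the energies: what follows is electronic energy at ωB97M-V/def2-TZVP on geometries from B3LYP-D3(BJ)/def2-SVP in the gas phase wherever nothing else is named, with each barrier counted from the separated molecules. The blind forecast that the 4-nitrophenyl member would have the lower barrier does not hold: the barrier in electronic energy above the separated molecules at ωB97M-V/def2-TZVP//B3LYP-D3(BJ)/def2-SVP in the gas phase for the 4-nitrophenyl member, 22.3 kcal/mol, is higher than that for the trifluoromethyl member, 19.7 kcal/mol. As for the size of the gap, the blind forecast of 2.5 kcal/mol for the gap by which the 4-nitrophenyl member would lie below the other, both barriers taken in electronic energy above the separated molecules at ωB97M-V/def2-TZVP//B3LYP-D3(BJ)/def2-SVP in the gas phase, came out 5.1 kcal/mol too large. In the calculation, the barrier in electronic energy above the separated molecules at ωB97M-V/def2-TZVP//B3LYP-D3(BJ)/def2-SVP in the gas phase of the 4-nitrophenyl member lies 2.6 kcal/mol above that of the trifluoromethyl member.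

Now open up the two transition states. The bond orders are of Wiberg's kind, in the IAO basis, at B3LYP-D3(BJ)/def2-SVP. The transition state is early in both members. How far has C6-C8 come, the bond that ends on the changed carbon? The share of its change in bond order that C6-C8 has made at the transition state of the trifluoromethyl member, 29%, is larger than that at the transition state of the 4-nitrophenyl member, 18%. And C4-C5, on the other alkyne carbon? The share of its change in bond order that C4-C5 has made at the transition state of the 4-nitrophenyl member, 48%, is larger than that at the transition state of the trifluoromethyl member, 33%. Set the two bonds of one molecule side by side, and you find that at the transition state of the 4-nitrophenyl member, C4-C5 is further along than C6-C8. What do you get when you count the two bonds as a pair? The mean share of their change in bond order that the two forming bonds have made at the transition state of the trifluoromethyl member, 31%, and that at the transition state of the 4-nitrophenyl member, 33%, are about the same. How evenly do they change? The synchronicity at the transition state of the 4-nitrophenyl member, 0.54, is smaller than that at the transition state of the trifluoromethyl member, 0.93.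

Where does the step end? The reaction energy in electronic energy between the separate, relaxed molecules of the two sides at ωB97M-V/def2-TZVP//B3LYP-D3(BJ)/def2-SVP in the gas phase for the 4-nitrophenyl member, -41.2 kcal/mol, is higher than that for the trifluoromethyl member, -47.7 kcal/mol. Look once more at the two barriers: the barrier in electronic energy above the separated molecules at B3LYP-D3(BJ)/def2-SVP in the gas phase for the trifluoromethyl member, 15.5 kcal/mol, and that for the 4-nitrophenyl member, 15.7 kcal/mol, are about the same.

Does the barrier go along with how far C6-C8 has come?

In this pair the lower barrier in electronic energy above the separated molecules at ωB97M-V/def2-TZVP//B3LYP-D3(BJ)/def2-SVP in the gas phase goes with the larger share of its change in bond order that C6-C8 has made at the transition state.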